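The ring in which the bonds change has five atoms, and the reaction as drawn shows where they come from: `N#CC[N:6]=[N+:7]=[N-:8].COC(=O)C1=CC(=O)[CH:5]=[CH:3]C1=O>>COC(=O)C1=CC(=O)[C@@H:5]2[N:8]=[N:7][N:6](CC#N)[C@@H:3]2C1=O`.

N6, N7 and N8 are the chain of the azide `N#CC[N:6]=[N+:7]=[N-:8]`, in which N6 carries the methylene group that leads on to the cyano group. C3 and C5 are neighbours in the six-membered ring of `COC(=O)C1=CC(=O)[CH:5]=[CH:3]C1=O`, which also holds two ketone groups and, on its other double bond, an ester group. The new bonds are N6-C3 and N8-C5. C3-C5 drops to a single bond, and N6-N7 drops to a single bond.

The step drawn here, read from left to right, is a 1,3-dipolar cycloaddition of an azide to an alkene.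

How high does the saddle point of this step stand? Does that height stay the same from one kind of energy to the next? And where does the step lead?

Start with the height itself. Unless something else is named, barriers are counted from the separated molecules and given in electronic energy, in the gas phase, at ωB97M-V/def2-TZVP//B3LYP-D3(BJ)/def2-SVP. The saddle point of this step carries a barrier that comes to 13.2 kcal/mol in electronic energy above the separated molecules at ωB97M-V/def2-TZVP//B3LYP-D3(BJ)/def2-SVP in the gas phase.

What does zero-point energy do to that figure? With it counted in, the step shows a barrier that comes to 14.2 kcal/mol in electronic energy with zero-point energy above the separated molecules at ωB97M-V/def2-TZVP//B3LYP-D3(BJ)/def2-SVP in the gas phase. The barrier, counted from the separated molecules, moves by 1.0 kcal/mol when electronic energy with zero-point energy takes the place of electronic energy at B3LYP-D3(BJ)/def2-SVP in the gas phase: the two values count as about the same.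

And enthalpy? Here the step shows a barrier that comes to 13.7 kcal/mol in enthalpy above the separated molecules at ωB97M-V/def2-TZVP//B3LYP-D3(BJ)/def2-SVP in the gas phase. The barrier, counted from the separated molecules, moves by 0.5 kcal/mol when enthalpy takes the place of electronic energy at B3LYP-D3(BJ)/def2-SVP in the gas phase: the two values count as about the same.

What about free energy? The harmonic treatment brings a barrier that comes to 28.2 kcal/mol in free energy (harmonic, 1 atm) above the separated molecules at ωB97M-V/def2-TZVP//B3LYP-D3(BJ)/def2-SVP in the gas phase. The barrier, counted from the separated molecules, rises by 15.0 kcal/mol when free energy (harmonic, 1 atm) takes the place of electronic energy at B3LYP-D3(BJ)/def2-SVP in the gas phase.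

Next comes the treatment of the soft vibrations. The scheme of Grimme gives each vibration an entropy between that of a harmonic oscillator and that of a free rotor, nearer the rotor the softer the vibration, while zero-point energy and enthalpy stay harmonic. Under this scheme the step shows a barrier that comes to 28.7 kcal/mol in free energy (low modes after Grimme, 1 atm) above the separated molecules at ωB97M-V/def2-TZVP//B3LYP-D3(BJ)/def2-SVP in the gas phase. The barrier, counted from the separated molecules, rises by 15.5 kcal/mol when free energy (low modes after Grimme, 1 atm) takes the place of electronic energy at B3LYP-D3(BJ)/def2-SVP in the gas phase.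

What remains is the standard state. With the molar standard state, the harmonic treatment brings a barrier that comes to 26.3 kcal/mol in free energy (harmonic, 1 M) above the separated molecules at ωB97M-V/def2-TZVP//B3LYP-D3(BJ)/def2-SVP in the gas phase. The barrier, counted from the separated molecules, rises by 13.1 kcal/mol when free energy (harmonic, 1 M) takes the place of electronic energy at B3LYP-D3(BJ)/def2-SVP in the gas phase. The scheme of Grimme, on the same standard state, brings a barrier that comes to 26.8 kcal/mol in free energy (low modes after Grimme, 1 M) above the separated molecules at ωB97M-V/def2-TZVP//B3LYP-D3(BJ)/def2-SVP in the gas phase. The barrier, counted from the separated molecules, rises by 13.6 kcal/mol when free energy (low modes after Grimme, 1 M) takes the place of electronic energy at B3LYP-D3(BJ)/def2-SVP in the gas phase.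

Where does the step lead? In `COC(=O)C1=CC(=O)[C@@H:5]2[N:8]=[N:7][N:6](CC#N)[C@@H:3]2C1=O`, the atoms C3, C5, N6, N7 and N8 stand in one ring, fused to the six-membered ring at C3-C5.

The step has a reaction energy of -10.1 kcal/mol in electronic energy between the minima at the two ends of the path at B3LYP-D3(BJ)/def2-SVP in the gas phase.

The step has a reaction energy of -15.3 kcal/mol in electronic energy between the minima at the two ends of the path at ωB97M-V/def2-TZVP//B3LYP-D3(BJ)/def2-SVP in the gas phase.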